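How high is the barrier in each of these two molecules, and which one stands taller? I turn to the drawings. Here is case A: `C1(O[C@@H](CNC(=O)C)CN1c1cc(c(cc1)N1CCN(CC1)c1c[c:3](c(Cl)nn1)[NH:1][C:2](=[O:5])C)F)=O` And here is case B: `c1cccc(-c2cc(C)nc3n2n[c:10](n3)[NH:7][C:6]([c:11]2ccc(OC)cc2)=[O:9])c1`

The step, each time, is a rotation around the bond from carbon to nitrogen in an N-aryl amide. I look at the moving part first. In both drawings a carbonyl carbon is bonded to a nitrogen. That nitrogen carries one hydrogen, and its third bond goes to a carbon of an aromatic ring. In case A, C2-O5 is the carbonyl and N1-H1 is the amide hydrogen. In case B, C6-O9 and N7-H7 hold those places. The structures and energies are those of OrbMol v2, a neural network potential.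

Now I look for differences at the axis. In case A, C2 carries a methyl group. N1-C3 leads into a six-membered ring with two adjacent nitrogens. One neighbour of C3 bears chlorine, and the other bears hydrogen. In case B, C6 is bonded to C11, a carbon of a benzene ring with a methoxy group opposite. N7-C10 leads into a five-membered ring fused to a six-membered one. Both ring neighbours of C10 are nitrogens. Each molecule has one located transition state here, and others may exist.

I follow case A through the turn. Before the turn C3 of case A stands on the side of O5, and after the turn H1 does. C2-N1 of case A moves from 1.38 Å through 1.45 Å at the saddle to 1.39 Å. Now I need a scale for the energies. Numbers mean gas-phase electronic energy, measured from the first minimum. On that scale I find a climb of 15.9 kcal/mol to the saddle point for case A. Each barrier comes from one starting conformer only. The end of case A lies 5.0 kcal/mol above the start.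

I go on to the other drawing. The side of O9 of case B is held by H7 before the turn and by C10 after the turn. C6-N7 of case B moves from 1.39 Å through 1.46 Å at the saddle to 1.39 Å. C11-C6 of case B turns as well on the way, and the group joined through N7-C10 of case B turns as well. Here I read a saddle point 8.3 kcal/mol above the start for case B. The step of case B ends 1.0 kcal/mol above its start.

Now I set the two side by side. Case A has the higher barrier, 7.6 kcal/mol above that of case B. I look over the whole of each drawing again. Far from the axis, case A carries a piperazine ring, a benzene ring bearing fluorine, and a five-membered cyclic carbamate with an acetylaminomethyl arm. Case B carries a methyl group and a phenyl group on its fused six-membered ring. The molecules differ in more than the groups beside the axis. I add one last note on the energies I used. The potential imitates ωB97M-V/def2-TZVPD.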